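`C/[N:8]=[CH:9]/[CH:4]=[CH:1]\[O:6][C:3](=O)c1cccc(Cl)c1`

The bonds to be made and broken, N8-C3 and O6-C3, are read from the reaction as drawn: `C/[N:8]=[CH:9]/[CH:4]=[CH:1]\[O:6][C:3](=O)c1cccc(Cl)c1>>C[N:8](/[CH:9]=[CH:4]\[CH:1]=[O:6])[C:3](=O)c1cccc(Cl)c1`. As drawn, from left to right, this step is a 1,5-shift of an acyl group from oxygen to nitrogen.

The reactant is one open-chain molecule. N8 carries a methyl group and is joined by a double bond to C9, an imine carbon bearing one hydrogen. C9 is bonded to C4, and C4 is joined by a double bond to C1. Each of these two carbons bears one hydrogen, and the C4-C1 double bond holds C9 and O6 cis as drawn. O6 is the enol oxygen of an ester and links C1 to C3. C3 is the acyl carbon: it has a double bond to an oxygen that carries no label and a single bond to a benzene ring, and that ring bears a chlorine atom meta to C3. Three carbons, C9, C4 and C1, stand between N8 and O6.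

N8-C3 forms and O6-C3 breaks. In the same step, N8-C9 drops to a single bond, C9-C4 rises to a double bond, C4-C1 drops to a single bond, and C1-O6 rises to a double bond. Every hydrogen stays on its atom, and both sides have the same formula.

In the product, N8 is an amide nitrogen bearing the methyl group, C9 and C3. C1 is an aldehyde carbon with O6 as its carbonyl oxygen, and the new C9-C4 double bond holds N8 and C1 cis as drawn.

Counted from the reactant at its lowest located minimum; in this class one molecule passes through the saddle point; all at B3LYP-D3(BJ)/def2-SVP, geometries and harmonic frequencies too, as an ideal gas at 298.15 K and 1 atm. Added here are the changes in zero-point energy and thermal enthalpy and the entropy term, which is minus the temperature times the change in entropy. In electronic energy 12.1 kcal/mol, in free energy 13.9 kcal/mol: this reaction's correction comes to +1.8 kcal/mol. By itself the entropy term is +2.8 kcal/mol: on one molecule's way to the saddle point, translation and nearly all rotation stay as they were. 96 reactions of the class are counted: their median correction is +2.0 kcal/mol, and four of five run from +1.2 kcal/mol to +2.5 kcal/mol; here it lies inside that range. For a further reaction of the class: its electronic barrier plus 2.0 kcal/mol, margin 0.8 kcal/mol: enough in at least four of five counted reactions. 12.1 kcal/mol plus 2.0 kcal/mol makes 14.1 kcal/mol; computed: 13.9 kcal/mol; the gap, 0.2 kcal/mol, lies inside the margin.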